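Exam question: describe what happens along the path of the reaction `C/[N:9]=[N+:4](\C)[N-:1]C(=O)C(F)(F)F.C=CC[CH:8]=[CH2:7]>>C=CC[C@H:8]1[N:1](C(=O)C(F)(F)F)[N:4](C)[N:9](C)[CH2:7]1`, from the bonds that change to the height of the barrier and the place of the transition state.

Answer. The reactant `C/[N:9]=[N+:4](\C)[N-:1]C(=O)C(F)(F)F` is a chain of three nitrogen atoms, N9, N4 and N1. N9 carries a methyl group and is drawn with a double bond to N4. N4 carries the second methyl group and the formal positive charge. N1 carries the formal negative charge and a trifluoroacetyl group, whose carbonyl carbon bears the trifluoromethyl group. The other reactant, `C=CC[CH:8]=[CH2:7]`, holds two carbon-carbon double bonds separated by one methylene group. Its reacting double bond is C7-C8: C7 is a methylene end, and C8 carries the allyl group, whose own double bond stays as drawn.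

The product `C=CC[C@H:8]1[N:1](C(=O)C(F)(F)F)[N:4](C)[N:9](C)[CH2:7]1` holds a five-membered ring. Its ring atoms are N1, N4, N9, C7 and C8. Two bonds form, N9-C7 and N1-C8. N9-N4 drops to a single bond, and C7-C8 drops to a single bond. In the ring, C8 keeps the allyl group, N1 keeps the trifluoroacetyl group, and N4 and N9 keep their methyl groups. The product is drawn with no formal charge on N4 or N1.

The step drawn here, read from left to right, is a 1,3-dipolar cycloaddition of an azimine to an alkene. In this path the transition state is endo, with allyl as the reference group.

Unless something else is named, an energy here is an electronic energy at B3LYP-D3(BJ)/def2-SVP in the gas phase, and a barrier is counted from the complex of the two partners. The bond orders are of Wiberg's kind, in the IAO basis and the charges are IAO charges. The pairs to watch are N9 with C7 and N1 with C8: 25% into the stretch of the path in which the bonds change, the electronic energy at B3LYP-D3(BJ)/def2-SVP in the gas phase stands at 8.4 kcal/mol above the complex of the two partners; N9-C7 is 2.45 Å long (bond order 0.13), N1-C8 is 2.48 Å long (0.10).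

Where on the path does the transition state lie? The transition state comes at 52% of the stretch of the path in which the bonds change. Judged by how far the bond changes have come, the transition state is early. The path has a single stage.

How high is the barrier? The calculation gives a 12.6 kcal/mol barrier in electronic energy above the complex of the two partners at B3LYP-D3(BJ)/def2-SVP in the gas phase. Beside it stands a 17.0 kcal/mol barrier in electronic energy above the complex of the two partners at ωB97M-V/def2-TZVP//B3LYP-D3(BJ)/def2-SVP in the gas phase.

How long have N9-C7 and N1-C8 become by the close of that stretch? 100% into the stretch of the path in which the bonds change, the electronic energy at B3LYP-D3(BJ)/def2-SVP in the gas phase stands at 18.9 kcal/mol below the complex of the two partners; N9-C7 is 1.52 Å long (bond order 0.96), N1-C8 is 1.61 Å long (0.88). The point at 100% of that stretch is not the path's end: its energy stands 17.9 kcal/mol above the minimum at the product end of the path. For the step the calculation finds a -36.8 kcal/mol reaction energy in electronic energy between the minima at the two ends of the path at B3LYP-D3(BJ)/def2-SVP in the gas phase.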